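Question: which bonds change when a nitrile sulfide adds to a trisubstituted alkene, and what barrier does that step carry?

The nitrile sulfide `[CH:3]#[N+:2][S-:8]` carries one hydrogen on C3, and N2 stands between C3 and S8, with the formal plus charge on N2 and the formal minus charge on S8. The alkene `C[C:9](C)=[CH:4]c1ccc(Cl)cc1` carries two methyl groups on C9, and one hydrogen and a para-chlorophenyl ring on C4. The product is `C[C:9]1(C)[S:8][N:2]=[CH:3][C@H:4]1c1ccc(Cl)cc1`.

The step drawn here, read from left to right, is a 1,3-dipolar cycloaddition of a nitrile sulfide to an alkene.

In the nitrile sulfide the three heavy atoms form a chain, and its two ends are the atoms that react: C3 is joined to N2 by a triple bond, and S8 is joined to N2 alone. In the alkene the reacting atoms are the two ends of the double bond C4-C9. C9 bears no hydrogen, and C4 bears one.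

Two bonds form. The new bond C3-C4 joins the hydrogen-bearing end of the chain to the alkene carbon with the aromatic ring. The new bond S8-C9 joins the sulfur to the alkene carbon with the two methyl groups. C4-C9 drops to a single bond. C3-N2, drawn as a triple bond in the nitrile sulfide, is drawn as a double bond in the product. No bond breaks as drawn, and N2 and S8 stay joined by a single line.

New in the product is a five-membered ring of one sulfur, one nitrogen and three carbons, and it carries no formal charges. C4 now bears C3 beside its hydrogen and aromatic ring, and it is a stereocentre, drawn with one configuration. C9 now bears S8 beside its two methyl groups.

B3LYP-D3(BJ)/def2-SVP for energies, geometries and harmonic frequencies alike, ideal gases at 298.15 K and 1 atm each; in this class two molecules meet at the saddle point, and barriers count from the separated molecules. The Gibbs free energy of activation is the electronic barrier plus the changes in zero-point energy and thermal enthalpy, plus the entropy term, which is minus the temperature times the change in entropy. A correction of +12.3 kcal/mol leads from 5.2 kcal/mol in electronic energy to 17.5 kcal/mol in free energy. Two molecules become one unit at the saddle point, so free motion turns into vibration: the entropy term alone comes to +11.9 kcal/mol. Four in five of 491 counted reactions of the class show a correction from +12.2 kcal/mol to +14.8 kcal/mol, median +13.3 kcal/mol; here it lies inside that range. For a further reaction of the class: its electronic barrier plus 13.3 kcal/mol, margin 1.5 kcal/mol: enough in at least four of five counted reactions. Here: 5.2 kcal/mol plus 13.3 kcal/mol makes 18.5 kcal/mol, against 17.5 kcal/mol computed: 1.0 kcal/mol apart, inside the margin.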